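In the ketene `O=[C:8]=[C:2](Cl)Cl`, C2 bears two chlorine atoms and is doubly bonded to C8, which is also doubly bonded to oxygen. In the alkyne `CC(C)CC(C)(C)[C:1]#[CH:4]`, the triple bond C1-C4 is terminal: C4 bears one hydrogen, whereas C1 is attached to a carbon with two methyl groups and an isobutyl chain. The reaction as drawn is `O=[C:8]=[C:2](Cl)Cl.CC(C)CC(C)(C)[C:1]#[CH:4]>>CC(C)CC(C)(C)[C:1]1=[CH:4][C:2](Cl)(Cl)[C:8]1=O`. As drawn, from left to right, this step is a [2+2] cycloaddition of a ketene with an alkyne to a cyclobutenone. Two bonds form, and both run between the two molecules: C2-C4 links the chlorine-bearing ketene carbon to the hydrogen-bearing alkyne carbon, and C8-C1 links the oxygen-bearing ketene carbon to the alkyne carbon with the branched chain. Within the ketene, C2-C8 drops to a single bond; within the alkyne, C1-C4 drops to a double bond. The ring of the product has four carbon atoms, and its ketone carbon C8 lies between C2 and C1. Every structure stays as optimised in the gas phase; a solvent model changes the energy alone; the barriers told here are electronic energies, all at B3LYP-D3(BJ)/def2-SVP; the zero of every barrier is the separated molecules. From the gas phase to a conductor-like polarizable continuum model of toluene this step's barrier goes from 7.6 kcal/mol to 6.3 kcal/mol: the change of medium shifts the barrier by -1.3 kcal/mol. Across the 102 steps counted in this class, the barrier shifts by a median of -0.9 kcal/mol, in eight of ten steps by -1.5 kcal/mol to -0.2 kcal/mol; this step does not belong to those counted and lies within that span. Turning to a further step of this class, its barrier in the gas phase less 0.9 kcal/mol stands for the one in the conductor-like model of toluene, the margin being 0.7 kcal/mol, the farthest that the span runs from its median; the margin speaks of the shift alone and leaves open whether the continuum model is right; at 0.7 kcal/mol the margin is over half of the median's 0.9 kcal/mol: the rule says which way the barrier shifts rather than how far. Worked through for this step, 7.6 kcal/mol less 0.9 kcal/mol equals 6.7 kcal/mol; in the conductor-like model of toluene the calculation finds 6.3 kcal/mol; the two lie 0.4 kcal/mol apart, inside the margin; the barrier in the gas phase, left as it is, lies 1.3 kcal/mol from the value computed in the conductor-like model of toluene. On the same geometries the more reliable ωB97M-V/def2-TZVP gives this step a gas-phase barrier of 15.9 kcal/mol.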